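I start with what is drawn. The reactant is `C[C:5](=[O:7])[O:2][CH2:4][CH2:3]C(F)(F)F`. An acetate group hangs on the methylene carbon C4 through the oxygen O2. Next to C4 sits C3, which carries the trifluoromethyl group and the hydrogen H3. The carbonyl carbon C5 bears a methyl group, the alkyl-side oxygen O2 and the carbonyl oxygen O7.

Now the products. I get `C[C:5](=[O:2])[OH:7]` and `[CH2:4]=[CH:3]C(F)(F)F`. So I can list what must happen. H3-O7 forms. H3-C3 breaks. C4-O2 breaks. C3-C4 rises to a double bond. O2-C5 rises to a double bond, and C5-O7 drops to a single bond. I count the reacting atoms around: O7, C5, O2, C4, C3, H3. That is a ring of six atoms at the transition state.

What would one expect from this alone? The forecaster reasoned that the carbon-oxygen bond would begin to stretch and the hydrogen transfer to O7 would come after it. The forecaster thought the trifluoromethyl group on C3 should help the hydrogen leave. It also reasoned that the same group should work against positive charge on C4, so the barrier should sit somewhat above that of a plain primary acetate. The forecaster pictured the hydrogen roughly midway between C3 and O7 with an extended carbon-oxygen bond, so it expected a central transition state. It expected H3-O7 to change before H3-C3. The forecaster expected a single transition state with no intermediate, so the path should run in one stage.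

Now I walk the path. I need conventions before I read anything. For the energies, what follows is electronic energy at B3LYP-D3(BJ)/def2-SVP in the gas phase wherever nothing else is named, with each barrier counted from the minimum at the reactant end of the path. For the bonds, bond orders are Wiberg bond orders in the IAO basis and charges are IAO charges.

I begin at the reactant end of the stretch and look at the three bonds around H3 and O2. There, 3% into the stretch of the path in which the bonds change, the electronic energy at B3LYP-D3(BJ)/def2-SVP in the gas phase stands at 16.7 kcal/mol above the minimum at the reactant end of the path; H3-O7 is 1.77 Å long (bond order 0.05), H3-C3 is 1.09 Å long (0.86), C4-O2 is 1.52 Å long (0.89).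

Next I want the top of the climb. The calculation finds a barrier of 46.7 kcal/mol in electronic energy above the minimum at the reactant end of the path at B3LYP-D3(BJ)/def2-SVP in the gas phase. A second level on the same geometry yields a barrier of 49.4 kcal/mol in electronic energy above the minimum at the reactant end of the path at ωB97M-V/def2-TZVP//B3LYP-D3(BJ)/def2-SVP in the gas phase. On the height: the blind forecast of 48.0 kcal/mol for the barrier in electronic energy above the minimum at the reactant end of the path at B3LYP-D3(BJ)/def2-SVP in the gas phase was 1.3 kcal/mol too high, which counts as a hit.

Where on the path does that top sit? The blind forecast that the transition state would be central holds: judged by how far the bond changes have come, the transition state is central.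

Then the sequence of the bonds. I ask about the new bond to oxygen and the bond from C4 to the leaving oxygen. In the calculation, along the path H3-O7 and C4-O2 change together. As for the two bonds to the hydrogen, the blind forecast that H3-O7 would change before H3-C3 along the path stays open: the calculation does not settle it.

How many stages does the path have? The forecast that the path would run in one stage holds: the path runs in one stage.

I finish at the product end. I look at whether the hydrogen now belongs to O7 and how the distance between C4 and O2 stands. Here, 100% into the stretch of the path in which the bonds change, the electronic energy at B3LYP-D3(BJ)/def2-SVP in the gas phase stands at 27.0 kcal/mol above the minimum at the reactant end of the path; H3-O7 is 0.98 Å long (bond order 0.79), H3-C3 is 1.98 Å long (0.05), C4-O2 is 2.35 Å long (0.06).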